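The fluoro member is `C[C@:4]1(F)[CH:9]=[CH:3][O:8]1>>C/[C:4](F)=[CH:9]/[CH:3]=[O:8]`, and the difluoromethyl member is `C[C@@:4]1(C(F)F)[CH:9]=[CH:3][O:8]1>>C/[C:4](C(F)F)=[CH:9]/[CH:3]=[O:8]`. The two reactions shown share their class: either one, taken from left to right as drawn, is a four-electron ring opening of a 2H-oxete. The one change between the two structures is the group on C4: a fluorine atom in the fluoro member, a difluoromethyl group in the difluoromethyl member. On the left-hand side of each reaction stands a four-membered ring of three carbon atoms and one oxygen atom. In it, C4 and C3 are both joined to O8, and C9 links C4 to C3, with a double bond between C9 and C3. On the right-hand side stands an open chain. The single bond O8-C4 is lost, so the ring is gone. C9-C4 rises to a double bond, O8-C3 rises to a double bond, and C3-C9 drops to a single bond. The changed group stands on C4 on both sides, and C4 is itself an atom whose bonds change. The fluorine atom of the fluoro member is bonded to C4 directly. In the difluoromethyl member, the carbon of the group is bonded to C4 and carries the two fluorine atoms. What is compared throughout is the electronic reaction energy at B3LYP-D3(BJ)/def2-SVP; both reaction energies are defined alike: the difference between the reactant and the product, each at its lowest located minimum, with the left-hand side subtracted; which member has the lower, that is the more negative, reaction energy is said only for differences above 1.0 kcal/mol; the same structures, those optimised in the gas phase, are used in both media. In the gas phase the fluoro member shows a reaction energy of -27.1 kcal/mol, the difluoromethyl member one of -24.9 kcal/mol; the two differ by 2.2 kcal/mol, with the fluoro member the lower. In a conductor-like polarizable continuum model of toluene the reaction energy of the fluoro member is -27.9 kcal/mol and that of the difluoromethyl member -25.2 kcal/mol, so that the fluoro member lies 2.7 kcal/mol lower. The difference, the difluoromethyl member's reaction energy less the fluoro member's, is itself a reaction energy: that of a formal exchange, the difluoromethyl member's reaction run forwards and the fluoro member's run backwards. As the medium changes, the fluoro member's reaction energy shifts by -0.8 kcal/mol, the difluoromethyl member's by -0.3 kcal/mol; with its sign, the difference is +2.2 kcal/mol before and +2.7 kcal/mol after the change, 0.5 kcal/mol apart. In this class, where 368 pairs of 264 reactions are counted, by size, reaction energies shift by 0.5 kcal/mol in the median and differences change by 0.3 kcal/mol; eight in ten differences change by no more than 0.6 kcal/mol; a lower member is named in the gas phase in 303 pairs; in the conductor-like model of toluene that member stays lower in 295, gives way in none, and the call is too close in 8; this pair was itself counted. Looking ahead to the next pair of this class, take the difference as it stands in the gas phase and use that value in the conductor-like model of toluene: eight pairs out of ten stay within 0.6 kcal/mol; the ranking is kept in 295 of 303 ranked pairs; one reaction energy alone shifts by 0.5 kcal/mol in the median, more than the 0.3 kcal/mol of a difference but short of double; what is measured is the change of medium, not the error of the continuum model. This pair's own difference changes by 0.5 kcal/mol between the two settings, within the rule's 0.6 kcal/mol; and the fluoro member keeps the lower reaction energy from the gas phase to the conductor-like model of toluene.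

How often such an estimate holds was counted on some computed cases of the class; for further cases it may hold less often.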